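In `[CH:3]#[N+:2][CH2-:5].CO/[CH:6]=[CH:4]/C=O>>CO[C@@H:6]1[CH2:5][N:2]=[CH:3][C@H:4]1C=O`, C3-C4 and C5-C6 have to be made: what else changes in the drawing, and what is the step's barrier at two levels of theory, set beside its class? As drawn, from left to right, this step is a 1,3-dipolar cycloaddition of a nitrile ylide to an alkene. In the ylide `[CH:3]#[N+:2][CH2-:5]`, C3 carries one hydrogen and a triple bond to N2, which bears the positive formal charge; N2 is bonded to C5, a methylene end with the negative formal charge. In the alkene `CO/[CH:6]=[CH:4]/C=O`, C6 bears a methoxy group and C4 an aldehyde group. The methylene end C5 bonds to C6, C3 bonds to C4, and C4-C6 drops to a single bond. The triple bond between C3 and N2 becomes a double bond. The uncharged product `CO[C@@H:6]1[CH2:5][N:2]=[CH:3][C@H:4]1C=O` has a new five-membered ring of N2, C3, C4, C6 and C5, with stereocentres at C4 and C6. Geometries from B3LYP-D3(BJ)/def2-SVP; on them electronic energies in the gas phase, barriers from the separated molecules. This step's barrier is 8.6 kcal/mol at M06-2X/def2-TZVP and 8.4 kcal/mol at ωB97M-V/def2-TZVP: it moves by -0.2 kcal/mol. For that change the class's median is -0.2 kcal/mol over 105 steps computed alike; eight of ten lie between -0.5 kcal/mol and +0.1 kcal/mol; this step lies inside that span. The class's median move is small, -0.2 kcal/mol, so it is the allowance that counts; what carries over to a next step computed alike is the barrier at M06-2X/def2-TZVP plus the class's median, with an allowance of 0.3 kcal/mol, as an estimate of the barrier at ωB97M-V/def2-TZVP: of the steps counted, eight of ten or more bear that out. With nothing added this step's barriers at M06-2X/def2-TZVP and at ωB97M-V/def2-TZVP lie 0.2 kcal/mol apart; adding the median gives 8.4 kcal/mol and leaves 0.0 kcal/mol: within the allowance. This step belongs to the 105 steps counted.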